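`CC(C)/[CH:7]=[S+:8]/[O-:1].c1ccc([C:6]#[CH:9])nc1>>CC(C)[C@H:7]1[S:8][O:1][CH:9]=[C:6]1c1ccccn1`

`CC(C)/[CH:7]=[S+:8]/[O-:1].Fc1cc(F)cc([C:6]#[CH:9])c1>>CC(C)[C@H:7]1[S:8][O:1][CH:9]=[C:6]1c1cc(F)cc(F)c1`

One class holds both reactions shown: taken from left to right as drawn, either one is a 1,3-dipolar cycloaddition of a sulfine (a thiocarbonyl oxide) to an alkyne.

The single change between the two reactions is the group on C6: a pyridine ring in the 2-pyridyl member, a difluorinated benzene ring in the 3,5-difluorophenyl member. On the left-hand side of each reaction stand two molecules. One is the same sulfine in both members: C7 carries an isopropyl group and a hydrogen and is double-bonded to S8, and S8 is bonded to O1, with a formal positive charge on S8 and a formal negative charge on O1. The other is a terminal alkyne, with C6 triple-bonded to C9. On the right-hand side of each reaction stands one molecule, a ring of five atoms in the order C7, S8, O1, C9, C6, with no formal charges. The new bonds there are C7-C6 and O1-C9. C7-S8 drops to a single bond, and C6-C9, triple on the left-hand side, is double on the right-hand side. The changed group is bonded directly to C6 on both sides and therefore stands on an atom whose bonds change: an alkyne carbon on the left-hand side, a ring carbon bonded to C7 and C9 on the right-hand side. The 2-pyridyl member has its ring nitrogen next to the carbon bonded to C6. The 3,5-difluorophenyl member has its two fluorine atoms one ring atom beyond the neighbours of that carbon.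

Reactants and products keep the structures optimised at B3LYP-D3(BJ)/def2-SVP, at whichever level their energy is computed; the four reaction energies are electronic energies, computed for the gas phase; right-hand side less left-hand side, taken between the separate, relaxed molecules of the two sides: that is either member's reaction energy; two reaction energies within 1.0 kcal/mol of each other are too close to call; otherwise the more negative one is named as the lower.

At B3LYP-D3(BJ)/def2-SVP the 2-pyridyl member shows a reaction energy of -71.2 kcal/mol, the 3,5-difluorophenyl member one of -66.9 kcal/mol: a difference of 4.3 kcal/mol, and the 2-pyridyl member lies lower.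

At ωB97M-V/def2-TZVP, -56.6 kcal/mol is computed as the reaction energy of the 2-pyridyl member, -53.4 kcal/mol as that of the 3,5-difluorophenyl member; the 2-pyridyl member's reaction energy is the lower of the two, by 3.2 kcal/mol.

Run the 3,5-difluorophenyl member's reaction forwards and the 2-pyridyl member's backwards, on paper: the energy of that exchange is the 3,5-difluorophenyl member's reaction energy less the 2-pyridyl member's.

The 2-pyridyl member's reaction energy shifts by +14.6 kcal/mol between B3LYP-D3(BJ)/def2-SVP and ωB97M-V/def2-TZVP; the 3,5-difluorophenyl member's shifts by +13.5 kcal/mol; the difference was +4.3 kcal/mol and becomes +3.2 kcal/mol: a change of 1.1 kcal/mol.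

From 461 reactions of this class 566 pairs were formed and counted: this change of level shifts a reaction energy by 11.6 kcal/mol and the difference within a pair by 0.6 kcal/mol, median sizes; in eight pairs out of ten the difference changes by at most 1.8 kcal/mol; for the 435 pairs that can be ranked at B3LYP-D3(BJ)/def2-SVP, the ranking at ωB97M-V/def2-TZVP is the same in 374, reversed in none and too close to call in 61; that count includes this pair.

Given a further pair from this class, the difference at B3LYP-D3(BJ)/def2-SVP serves as the estimate at ωB97M-V/def2-TZVP, to within 1.8 kcal/mol eight times out of ten; of the 435 ranked pairs the ranking survives in 374; single reaction energies are shifted at least twice as much, 11.6 kcal/mol against 0.6 kcal/mol in the median; what is measured is the change of level, not the error of either level.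

Held against that rule, this pair's difference changes by 1.1 kcal/mol, within the rule's 1.8 kcal/mol; the ranking is the same both times: the 2-pyridyl member lies lower at B3LYP-D3(BJ)/def2-SVP and at ωB97M-V/def2-TZVP.

How often such an estimate holds was counted on some computed cases of the class; for further cases it may hold less often.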